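Student: What happens, bond by bond, when this three-nitrogen chain meets a terminal alkyne?

Tutor: Look first at what is drawn: `CC(=O)[N-:1]/[N+:7](C)=[N:2]/C.C1CC1[C:3]#[CH:5]>>CC(=O)[N:1]1[N:7](C)[N:2](C)[CH:5]=[C:3]1C1CC1`. On the left, an acetyl group sits on N1, and N1 carries the formal negative charge. The middle nitrogen, N7, carries a methyl group and the formal positive charge. N2, at the other end of the chain, carries the second methyl group. In the alkyne, a cyclopropyl ring sits on C3, and C5 is the terminal carbon with its one hydrogen.

As drawn, from left to right, this step is a 1,3-dipolar cycloaddition of an azimine to an alkyne.

Now read across the arrow. Two bonds form: N1 joins C3, and N2 joins C5. N2-N7 drops to a single bond. C5-C3 is drawn triple on the left and double on the right. The product as drawn has a five-membered ring. Its ring atoms are N1, N7, N2, C5 and C3. N1 keeps the acetyl group, N7 and N2 keep their methyl groups, and C3 keeps the cyclopropyl ring, so the two atoms bearing the acetyl and cyclopropyl groups end up as neighbours. The formal charges of the left side are gone from the drawing on the right.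

For the energy along the way we turn to the calculation. What follows is electronic energy at B3LYP-D3(BJ)/def2-SVP in the gas phase wherever nothing else is named, with each barrier counted from the complex of the two partners. By bond order is meant the Wiberg bond order in the IAO basis, by charge the IAO charge.

Keep your eye on the pairs N2 and C5, and N1 and C3. 25% into the stretch of the path in which the bonds change, the electronic energy at B3LYP-D3(BJ)/def2-SVP in the gas phase stands at 14.6 kcal/mol above the complex of the two partners; N2-C5 is 2.24 Å long (bond order 0.20), N1-C3 is 2.46 Å long (0.13).

Where does the transition state lie? The transition state lies at 38% of the stretch of the path in which the bonds change. How high does it stand? The calculation finds a barrier in electronic energy above the complex of the two partners at B3LYP-D3(BJ)/def2-SVP in the gas phase that comes to 16.4 kcal/mol. Beside that comes a barrier in electronic energy above the complex of the two partners at ωB97M-V/def2-TZVP//B3LYP-D3(BJ)/def2-SVP in the gas phase that comes to 19.6 kcal/mol.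

How far have the two forming bonds come there? The two forming bonds have made 29% of their change in bond order at the transition state, on average: by that measure (under 40% early, over 60% late) it is early; where it lies on the way, in per cent of the stretch, is another measure. Along the path the bonds change in one stage.

Now look again at N2-C5 and N1-C3. 97% into the stretch of the path in which the bonds change, the electronic energy at B3LYP-D3(BJ)/def2-SVP in the gas phase stands at 30.9 kcal/mol below the complex of the two partners; N2-C5 is 1.44 Å long (bond order 1.07), N1-C3 is 1.60 Å long (0.88). The point at 97% of that stretch is not the path's end: its energy stands 17.9 kcal/mol above the minimum at the product end of the path. The step has a -48.8 kcal/mol reaction energy in electronic energy between the minima at the two ends of the path at B3LYP-D3(BJ)/def2-SVP in the gas phase.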